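`COC(=O)[N:8]=[N+:2]=[N-:5].FC(F)C[C:7]#[CH:1]>>COC(=O)[n:8]1[n:2][n:5][c:7](CC(F)F)[cH:1]1`

`COC(=O)[N:8]=[N+:2]=[N-:5].FC(F)(F)OC[C:7]#[CH:1]>>COC(=O)[n:8]1[n:2][n:5][c:7](COC(F)(F)F)[cH:1]1`

Each of the two reactions drawn here, read from left to right, is a 1,3-dipolar cycloaddition of an azide to an alkyne.

Both the difluoromethyl member and the trifluoromethoxy member start from the same azide, methoxycarbonyl azide, in which the carbonyl carbon of a methyl ester carries the nitrogen chain N8, N2, N5. As drawn, N2 bears a formal positive charge and N5 a formal negative charge. The partner in each member is a terminal alkyne, its triple bond running between C1, which carries a hydrogen, and C7, which carries a methylene carbon. Two bonds form in both members: N8-C1 and N5-C7. No bond breaks as drawn. C1-C7 goes from a triple bond to a ring bond, and N2-N5 and N2-N8 each from a double bond to a ring bond.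

The members part at the end of the side chain. In the difluoromethyl member, the methylene on C7 carries a difluoromethyl group, joined through its carbon. In the trifluoromethoxy member, that methylene carries a trifluoromethoxy group, joined through its oxygen. The changed group therefore stands on no reacting atom, and the methylene separates it from C7. Each product is a triazole, with a five-membered ring of three nitrogens and two carbons. In that ring, N8 keeps the methoxycarbonyl group, C7 keeps the side chain and C1 keeps its hydrogen.

The numbers compared are barriers at B3LYP-D3(BJ)/def2-SVP in the gas phase; the zero of both barriers is the separated molecules; at 1.0 kcal/mol or less a gap counts as too close to call; no structure is optimised anew for the other kind of energy: geometries and harmonic frequencies are those of B3LYP-D3(BJ)/def2-SVP; for the free energies every molecule counts as an ideal gas at 1 atm and 298.15 K; from two separated molecules a barrier in free energy also counts the free motion that is lost when the two move as one at the saddle point, which the electronic energy leaves out.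

For the difluoromethyl member the barrier in electronic energy is 13.6 kcal/mol, for the trifluoromethoxy member it is 12.2 kcal/mol, a gap of 1.4 kcal/mol with the trifluoromethoxy member as the lower.

The difluoromethyl member comes to a barrier of 25.9 kcal/mol in free energy, the trifluoromethoxy member to one of 24.0 kcal/mol: the trifluoromethoxy member has the lower barrier, by 1.9 kcal/mol.

Between electronic energy and free energy the two barriers move by +12.3 kcal/mol (the difluoromethyl member) and +11.8 kcal/mol (the trifluoromethoxy member); the gap, the trifluoromethoxy member's barrier less the difluoromethyl member's, goes from -1.4 kcal/mol to -1.9 kcal/mol: a move of 0.5 kcal/mol.

For the 420 pairs counted in this class, which 327 reactions make up, barriers move by 12.5 kcal/mol in the median, gaps by 0.5 kcal/mol, each taken without its sign; in eight of ten pairs the gap moves by 1.0 kcal/mol at most; 226 of the pairs have a gap that is called in electronic energy: in free energy the order is kept in 165 of these, turned round in 3 and too close to call in 58; this pair is one of those counted.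

For a further pair of this class, the estimate of the gap in free energy is the gap in electronic energy, to within 1.0 kcal/mol in eight cases of ten; a barrier by itself moves by 12.5 kcal/mol in the median, at least twice as far as a gap (0.5 kcal/mol); these numbers are on the change of the kind of energy alone, not on how true the harmonic treatment is.

For this pair the gap's move is 0.5 kcal/mol: within the 1.0 kcal/mol that covers eight cases of ten; and the order stands: the lower barrier is the trifluoromethoxy member's in electronic energy and in free energy.

How often such an estimate holds was counted on some computed cases of the class; for further cases it may hold less often.

On the same geometries the more reliable ωB97M-V/def2-TZVP gives electronic barriers of 20.8 kcal/mol for the difluoromethyl member and 19.0 kcal/mol for the trifluoromethoxy member.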